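Which bonds have to be made and broken in `C[C:5](C)=[S+:6][O-:2].CC[C:7]#[CH:3]>>CC[C:7]1=[CH:3][O:2][S:6][C:5]1(C)C`, and what stands at the reacting atoms? As drawn, from left to right, this step is a 1,3-dipolar cycloaddition of a sulfine (a thiocarbonyl oxide) to an alkyne. Two bonds form, C5-C7 and O2-C3. The sulfine is built on C5, which carries two methyl groups and a double bond to S6; S6 bears a formal positive charge and O2 a formal negative charge. The alkyne is a terminal one, with an ethyl group on C7 and a hydrogen on C3 of its triple bond C7-C3. The new bond C5-C7 joins the carbon with the two methyl groups to the carbon with the ethyl group, and O2-C3 places the oxygen on the carbon with the hydrogen. No drawn bond breaks outright: on the product side C5-S6 drops to a single bond and C7-C3 is a double bond. The product is a single neutral molecule whose ring of five atoms runs S6, C5, C7, C3, O2. A reaction energy is the difference between the separate, relaxed molecules of the two sides; one set of geometries, optimised at B3LYP-D3(BJ)/def2-SVP, serves both levels; the energies are electronic, in the gas phase. From B3LYP-D3(BJ)/def2-SVP to ωB97M-V/def2-TZVP this step's reaction energy goes from -56.9 kcal/mol to -45.5 kcal/mol; the shift is +11.4 kcal/mol. In this class, with 679 steps counted, the shift has its median at +11.6 kcal/mol; +9.0 kcal/mol to +13.7 kcal/mol holds eight of ten; this step, one of those counted, lies inside that span. For a further step in this class, add 11.6 kcal/mol to its reaction energy at B3LYP-D3(BJ)/def2-SVP to estimate the one at ωB97M-V/def2-TZVP, allowing 2.6 kcal/mol, as far as that span reaches from the median; the margin is on the shift between the two levels alone, not on how accurate either level is. Worked on this step, -56.9 kcal/mol plus 11.6 kcal/mol makes -45.3 kcal/mol; the calculation at ωB97M-V/def2-TZVP has -45.5 kcal/mol, a gap of 0.2 kcal/mol, inside the margin.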